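A: The forecaster saw the drawn step, `C1C[C@@]2([C:6]([O:2][CH2:1][CH:5]=[CH2:9])=[CH:8][C@@]1(CN1C(C(c3c1cccc3)=O)=O)C2(C)C)C>>C[C@@]12CC[C@]([C@H:8]([C:6]1=[O:2])[CH2:9][CH:5]=[CH2:1])(CN1C(C(=O)c3ccccc13)=O)C2(C)C`, along with the list of changing bonds and the question asked. It saw no number from the calculation.

B: Read me the structures first.

A: In the reactant, O2 bridges C6 and C1. C1 is bonded to C5, and C5 is double-bonded to C9. C6 is double-bonded to C8 inside the bicycle. Next to C8 stands a quaternary bridgehead, which carries a methylene group bound to the nitrogen of a fused ring with two carbonyl groups.

B: What changes in the product?

A: C9-C8 forms and C1-O2 breaks. C6-C8 turns into a single bond and O2-C6 rises to a double bond. C5-C1 becomes a double bond and C9-C5 becomes a single bond. In the product, O2 is a ketone oxygen on C6, and C8 carries an allyl group bound through C9.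

A: In kind, the step is the Claisen rearrangement of an allyl enol ether.

B: How did the forecaster reason toward a barrier?

A: The forecaster reasoned from the unsubstituted parent reaction. It thought that a ring alkene becoming a carbonyl would lower the barrier slightly. It also thought that the alkyl substituent on C6 would help a little.

B: Anything on the other side?

A: The forecaster judged that the quaternary bridgehead beside C8 would cost energy and offset much of that gain. It expected little electronic effect from the remote fused ring. It concluded that the barrier should sit slightly below the parent value.

B: And the two bonds that form and break?

A: The forecaster expected the transition state to show more bond breaking than bond making. It expected a strongly stretched C1-O2 and a long C9-C8 contact. It reasoned that hindrance at C8 and the exothermic driving force would both favour that long contact.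

B: Now the calculation. What is the barrier?

A: The origin of both geometries and energies is OrbMol v2, a neural network potential. Barriers count from the minimum at the start of the path, in gas-phase electronic energy. For this step the calculation finds a barrier of 33.1 kcal/mol. The blind forecast of 29.0 kcal/mol for the barrier came out 4.1 kcal/mol too low. The barrier is that of a single starting conformer.

B: And the overall energy of the step?

A: The step comes with a reaction energy that comes to -23.6 kcal/mol between the path's two minima.

B: How far have the bonds changed at the transition state?

A: Bond orders are Wiberg values, taken from GFN2-xTB. On the ring side, the computation gives C6-C8 with a bond order of 1.41 at the saddle point and O2-C6 with a bond order of 1.42. On the allyl side come C5-C1 with a bond order of 1.38 and C9-C5 with a bond order of 1.54. The bonds that form and break appear as C9-C8 with a bond order of 0.34 and C1-O2 with a bond order of 0.43.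

B: What are the lengths of the bond that breaks?

A: The computed structures have C1-O2 of length 1.43 Å at the reactant end of the path and C1-O2 at 1.90 Å at the saddle point. The guess of 2.00 Å for C1-O2 ended up 0.10 Å too long.

B: And the bond that forms?

A: The optimised structures give a C9-C8 separation of 1.54 Å at the product end and C9-C8 at 2.25 Å at the saddle. The guess of 2.30 Å for C9-C8 was 0.05 Å too long. The potential was built to copy ωB97M-V in def2-TZVPD. A shift fitted to DFT on related steps lowered the energy of the saddle point by three tenths of a kcal/mol.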